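Let us put the step on the board: `CCCc1cc[c:9]([O:5][C:3](C)=[S:1])cc1>>CCCc1cc[c:9]([S:1][C:3](C)=[O:5])cc1`. C9 is a ring carbon, and it carries O5. Across the ring from C9 stands the propyl group. O5 is bonded to C3, and C3 bears a methyl group and a double bond to S1. The step drawn here, read from left to right, is a 1,3 shift of an aryl group from oxygen to sulfur in O-aryl thiono compounds.

Reading the two sides against each other, we see that C9-S1 forms and C9-O5 breaks. The same drawings show that O5-C3 rises to a double bond and C3-S1 drops to a single bond. S1 and O5 both sit on C3, so C9 trades one atom of this group for the other.

A word on terms: the charges are IAO charges and the bond orders are of Wiberg's kind, in the IAO basis, at B3LYP-D3(BJ)/def2-SVP. Now our questions. How long are C9-S1 and C9-O5 at the saddle point, and how far has each come? How do O5 and S1 share the charge on the way there? How high is the climb, and where does the step end?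

Start with the distances. The optimised structure has 2.30 Å for C9-S1 and 1.88 Å for C9-O5 at the transition state. We set beside these C9-O5 measuring 1.39 Å at the reactant end of the path and C9-S1 measuring 1.78 Å at the product end of the path.

What do the bond orders say at the saddle point? In the calculation we find C9-S1 with a bond order of 0.53 at the transition state and C9-O5 with a bond order of 0.42. How far does that carry each bond? C9-S1 has covered 52% of the way to its product bond order, and C9-O5 has covered 55% of the way to its product bond order. Putting the two side by side, at the transition state, C9-O5 and C9-S1 are about equally far along. And where does the structure stand on the path? The saddle point is central, and along the path the bonds change in one stage.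

Next, the two atoms that C9 moves between. For O5 we have a charge of -0.28 e on O5 at the reactant end of the path and a charge of -0.35 e on O5 at the transition state. For S1 we have a charge of -0.15 e on S1 at the reactant end of the path and a charge of -0.05 e on S1 at the transition state.

Now the height of the climb. What follows is electronic energy at ωB97M-V/def2-TZVP on geometries from B3LYP-D3(BJ)/def2-SVP in the gas phase, with each barrier counted from the minimum at the reactant end of the path, wherever nothing else is named. The calculation puts this step at a 44.8 kcal/mol barrier in electronic energy above the minimum at the reactant end of the path at ωB97M-V/def2-TZVP//B3LYP-D3(BJ)/def2-SVP in the gas phase. What does a surrounding medium do to it? The barrier, counted from the reactant at its lowest located minimum, moves by 0.0 kcal/mol on the way from the gas phase into the SMD (solvation model based on density) continuum model of acetonitrile, at B3LYP-D3(BJ)/def2-SVP, in electronic energy: the two values count as about the same. And the end of the step? The path closes with a -11.9 kcal/mol reaction energy in electronic energy between the minima at the two ends of the path at ωB97M-V/def2-TZVP//B3LYP-D3(BJ)/def2-SVP in the gas phase.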